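Start with the groups, and read them straight off the reaction as drawn: `CC(C)(C)[CH:2]=[C:3]=O.CC(C)=[C:5]=[O:6]>>CC(C)=[C:5]1[C@@H:2](C(C)(C)C)[C:3](=O)[O:6]1`. What sits on C2? A tert-butyl group and one hydrogen, and C2 is double-bonded to C3. What sits on C3? Besides C2, only an oxygen, held by a double bond. Now turn to the partner. C5 is double-bonded to a carbon that bears two methyl groups and no hydrogen, and on its other side C5 is double-bonded to O6. The tert-butyl group therefore sits directly on a reacting atom, while the two methyl groups stand one atom removed from C5.

As drawn, from left to right, this step is a [2+2] cycloaddition of two ketenes to a 4-alkylidene beta-lactone (the diketene type).

Now follow the atoms, and keep the labels in front of you. Which bonds are new? C2-C5 forms, joining the carbon that bears the tert-butyl group to the carbon that bears O6. C3-O6 forms as well, joining the other two reacting atoms. Which bonds change in the drawing? C2-C3 drops to a single bond. C5-O6 drops to a single bond. So two bonds form, and none breaks as drawn. From the tert-butyl partner the carbon-carbon double bond takes part, and from its partner the carbon-oxygen double bond takes part.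

What stays as it was? The oxygen on C3 remains double-bonded to it, and the double bond from C5 to the carbon with the two methyl groups stands on both sides of the arrow.

The product holds a ring of four atoms. Walk round it: from C2 to C3, from C3 to O6, from O6 to C5, and from C5 back to C2. How does each reacting atom look now? C2 has four neighbours where it had three: the tert-butyl group, the hydrogen, C3 and C5, and the product is drawn with a defined configuration at this atom. C3 has three neighbours where it had two: C2, O6 and its double-bonded oxygen. C5 has three where it had two: C2, O6 and the carbon with the two methyl groups. O6 has two neighbours, C3 and C5, where it had one.

Counted from the complex of the two partners, the energies are electronic, at B3LYP-D3(BJ)/def2-SVP in the gas phase; how far a bond has come is measured by the share made of its change in Wiberg bond order from end to end of the path.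

The barrier comes to 28.2 kcal/mol, the reaction energy to -28.5 kcal/mol.

The saddle point has C2-C5 at 2.04 Å (bond order 0.42) and C3-O6 at 2.05 Å (bond order 0.24).

33%: so far, on the mean, the two forming bonds have come at the saddle point; over 251 steps of the class, computed alike, the median is 33%, and the middle eight tenths run from 26% to 44%: this step lies inside that span.

Of these steps the half with a reaction energy of -30.8 kcal/mol or under has its saddle points at a median of 28%, the other half at 39%: in this class the bonds have come less far at the saddle points of the more downhill steps; this step is of the less downhill half.

The 87 classes computed alike, cut in three by their median reaction energies: in the most downhill third (-107.9 kcal/mol to -31.5 kcal/mol) the classes' saddle points lie at a median of 27%, in the middle third at 39%, in the third at the uphill end (-9.5 kcal/mol to +39.7 kcal/mol) at 51%; this step's class, at -30.8 kcal/mol, is of the middle third; for related steps textbooks know this direction, the more downhill the earlier the saddle point, as the Hammond postulate.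

In 97 of every 100 steps of this step's class the bond that stands in C2-C5's place is further along at the saddle point than the one in C3-O6's, in 0 the other way round; in 3 the two are level or no call can be made; in this step C2-C5 is the further along.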